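`C1CC[S:7]CC1.C[CH:5](C)[Br:4]`

Start with what sits around the two reacting atoms. The sulfide `C1CC[S:7]CC1` is a saturated six-membered ring that holds one sulfur. S7 has a methylene group on each side and carries no charge. In the other molecule, C5 carries two methyl groups, one hydrogen and Br4. The whole change as drawn is `C1CC[S:7]CC1.C[CH:5](C)[Br:4]>>C[CH:5](C)[S+:7]1CCCCC1.[Br-:4]`. S7-C5 forms and C5-Br4 breaks, which leaves a positive charge on S7 and a free bromide anion.

As drawn, from left to right, this step is a bimolecular alkylation of a sulfide by an alkyl halide to a sulfonium salt.

From these structures alone, a reader might try to estimate the height of the climb and the energy of the step. The forecaster reasoned that a neutral sulfide would attack with less drive than an anionic nucleophile. The forecaster judged that the two methyl groups on C5 would slow the attack. It reasoned that those methyl groups would also stabilize the partial positive charge on C5 as bromide left. It thought the two effects would partly cancel. The barrier was expected to sit somewhat above that of a primary bromide.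

The forecaster reasoned that the step would create charge from neutral molecules. It thought the polar surroundings should make that charge separation less costly by solvating both ions well. The forecaster judged that the new sulfur-carbon bond would be only moderately strong and that the carbon-bromine bond would be a decent one to lose. The step was therefore expected to be mildly uphill.

Now for the numbers, and a word on how they are counted: energies are given in electronic energy at ωB97M-V/def2-TZVP//B3LYP-D3(BJ)/ma-def2-SVP (with p functions on hydrogen) in a conductor-like polarizable continuum model of acetonitrile, unless something else is named, and a barrier is counted from the separated molecules; the geometries were optimised in that medium too. For the sulfur reaching the carbon, the calculation finds an 18.4 kcal/mol barrier in electronic energy above the separated molecules at ωB97M-V/def2-TZVP//B3LYP-D3(BJ)/ma-def2-SVP (with p functions on hydrogen) in a conductor-like polarizable continuum model of acetonitrile. The blind forecast of 23.0 kcal/mol for the barrier in electronic energy above the separated molecules at ωB97M-V/def2-TZVP//B3LYP-D3(BJ)/ma-def2-SVP (with p functions on hydrogen) in a conductor-like polarizable continuum model of acetonitrile came out 4.6 kcal/mol too high.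

What does the choice of method do to that climb? Keeping the structures of the saddle point and of the minima on both sides as B3LYP-D3(BJ)/ma-def2-SVP (with p functions on hydrogen) gave them, the barrier in electronic energy above the separated molecules in a conductor-like polarizable continuum model of acetonitrile is 11.4 kcal/mol at B3LYP-D3(BJ)/ma-def2-SVP (with p functions on hydrogen), 19.0 kcal/mol at M06-2X/def2-TZVP, 16.2 kcal/mol at PBE0-D3(BJ)/def2-TZVP, 18.7 kcal/mol at ωB97X-D/def2-TZVP and 18.4 kcal/mol at ωB97M-V/def2-TZVP.

The surroundings come next, with one method and one set of structures throughout. Going from the gas phase to a conductor-like polarizable continuum model of dichloromethane at B3LYP-D3(BJ)/ma-def2-SVP (with p functions on hydrogen), both on the geometries optimised in a conductor-like polarizable continuum model of acetonitrile, in electronic energy, lowers the barrier, counted from the separated molecules, by 8.2 kcal/mol. Turning to the medium of the geometry, going from the gas phase to a conductor-like polarizable continuum model of acetonitrile at B3LYP-D3(BJ)/ma-def2-SVP (with p functions on hydrogen), both on the geometries optimised in a conductor-like polarizable continuum model of acetonitrile, in electronic energy, lowers the barrier, counted from the separated molecules, by 9.3 kcal/mol. Last in the set, going from the gas phase to a conductor-like polarizable continuum model of water at B3LYP-D3(BJ)/ma-def2-SVP (with p functions on hydrogen), both on the geometries optimised in a conductor-like polarizable continuum model of acetonitrile, in electronic energy, lowers the barrier, counted from the separated molecules, by 9.5 kcal/mol.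

Where does the step lead? The step shows a reaction energy in electronic energy between the minima at the two ends of the path at ωB97M-V/def2-TZVP//B3LYP-D3(BJ)/ma-def2-SVP (with p functions on hydrogen) in a conductor-like polarizable continuum model of acetonitrile that comes to -11.0 kcal/mol. The geometry's own method returns a reaction energy in electronic energy between the minima at the two ends of the path at B3LYP-D3(BJ)/ma-def2-SVP (with p functions on hydrogen) in a conductor-like polarizable continuum model of acetonitrile that comes to -11.0 kcal/mol. The sulfonium salt's ions and their starting molecules have a reaction energy in electronic energy between the separate, relaxed molecules of the two sides at ωB97M-V/def2-TZVP//B3LYP-D3(BJ)/ma-def2-SVP (with p functions on hydrogen) in a conductor-like polarizable continuum model of acetonitrile that comes to -7.3 kcal/mol. As for the end of the step, the blind forecast of 4.0 kcal/mol for the reaction energy in electronic energy between the separate, relaxed molecules of the two sides at ωB97M-V/def2-TZVP//B3LYP-D3(BJ)/ma-def2-SVP (with p functions on hydrogen) in a conductor-like polarizable continuum model of acetonitrile came out 11.3 kcal/mol too high.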